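The alkene `C/[CH:7]=[CH:6]\OC(F)(F)F` carries a trifluoromethoxy group on C6 and a methyl group on C7, in a cis arrangement. Its partner in the acetyl member is the dipole `C/[N+:1]([CH2-:8])=[CH:4]/[C:2](C)=O`. N1 bears a methyl group and a formal positive charge, is double-bonded to C4, and is single-bonded to C8, a methylene end with a formal negative charge. C4 carries the acetyl group through C2. The ethyl member has the dipole `CC/[CH:4]=[N+:1](/C)[CH2-:8]`, with an ethyl group on C4 and all else the same.

The one change sits directly on an atom that gains a bond. For the acetyl member the reaction reads `C/[N+:1]([CH2-:8])=[CH:4]/[C:2](C)=O.C/[CH:7]=[CH:6]\OC(F)(F)F>>C[N:1]1[CH2:8][C@@H:7](C)[C@@H:6](OC(F)(F)F)[C@@H:4]1[C:2](C)=O`. C4-C6 forms, C8-C7 forms, and C6-C7 and N1-C4 each drop to a single bond.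

What should the group on C4 do to the barrier? From the structures one would expect the carbonyl of the acetyl group to spread the charge of the dipole. The forecaster reasoned that this would leave the separated acetyl dipole stabilised. It expected this stability to be paid for at the transition state, where C4 would rehybridise and conjugation with the carbonyl would be partly lost. The forecaster thought that the ethyl dipole would have no such conjugation to lose. It expected the ethyl member to have the lower barrier and guessed the size of the gap.

Unless something else is named, barriers are counted from the separated molecules and given in electronic energy, in the gas phase, at ωB97M-V/def2-TZVP//B3LYP-D3(BJ)/def2-SVP. The blind forecast that the ethyl member would have the lower barrier holds: the barrier in electronic energy above the separated molecules at ωB97M-V/def2-TZVP//B3LYP-D3(BJ)/def2-SVP in the gas phase for the acetyl member, 6.9 kcal/mol, is higher than that for the ethyl member, 2.4 kcal/mol. The size of the gap comes next. The blind forecast of 4.0 kcal/mol for the gap by which the ethyl member would lie below the other, both barriers taken in electronic energy above the separated molecules at ωB97M-V/def2-TZVP//B3LYP-D3(BJ)/def2-SVP in the gas phase, came out 0.5 kcal/mol too small, which counts as a hit.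

In the calculation, the barrier in electronic energy above the separated molecules at ωB97M-V/def2-TZVP//B3LYP-D3(BJ)/def2-SVP in the gas phase of the ethyl member lies 4.5 kcal/mol below that of the acetyl member. The same pair also has barriers at the level of the geometries. The barrier in electronic energy above the separated molecules at B3LYP-D3(BJ)/def2-SVP in the gas phase for the acetyl member, 1.7 kcal/mol, is higher than that for the ethyl member, -1.5 kcal/mol.

What do the transition states look like? The acetyl member's is endo and s-cis, with the oxygen of the carbonyl on the same side of its bond to C4 as the double bond C4-N1. The ethyl member's is endo. The reference group for endo is the methyl group on the alkene.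

How far have the bonds come? By bond order is meant the Wiberg bond order in the IAO basis, at B3LYP-D3(BJ)/def2-SVP. The transition state is early in both members.

The acetyl group stands on C4. The bond to ask about next is C4-C6. The share of its change in bond order that C4-C6 has made at the transition state of the acetyl member, 24%, and that at the transition state of the ethyl member, 24%, are about the same.

At the other end of the dipole lies C8-C7, between the methylene end and the carbon with the methyl group. The share of its change in bond order that C8-C7 has made at the transition state of the ethyl member, 24%, is smaller than that at the transition state of the acetyl member, 38%. At the transition state of the ethyl member, C8-C7 and C4-C6 are about equally far along. For the pair of forming bonds, the mean share of their change in bond order that the two forming bonds have made at the transition state of the ethyl member, 24%, is smaller than that at the transition state of the acetyl member, 31%.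

How evenly do the two bonds change? The synchronicity at the transition state of the ethyl member, 0.99, is larger than that at the transition state of the acetyl member, 0.78.

Where does the step end? The reaction energy in electronic energy between the separate, relaxed molecules of the two sides at ωB97M-V/def2-TZVP//B3LYP-D3(BJ)/def2-SVP in the gas phase for the acetyl member, -57.7 kcal/mol, is higher than that for the ethyl member, -73.4 kcal/mol.

Does the share of C8-C7 go along with the barrier in this pair?

In this pair the lower barrier in electronic energy above the separated molecules at ωB97M-V/def2-TZVP//B3LYP-D3(BJ)/def2-SVP in the gas phase goes with the smaller share of its change in bond order that C8-C7 has made at the transition state.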